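Which bonds have to be made and broken in `C[C@@H:2]1O[C@@:8]1(O)[C@H:9](O)[CH:6]=O>>C[C@H:2](O/[C:8](O)=[CH:9]/O)[CH:6]=O`? A class means here the same pattern of bonds that form, break or change their order, between the same elements; its members are steps of two public data sets, computed anew.

Start with the reactant. What is it? Its core is a three-membered ring of C2, C8 and one oxygen: an epoxide. C2 bears a methyl group and a hydrogen. C8 bears a hydroxyl group and, outside the ring, C9. C9 bears a second hydroxyl group, a hydrogen and C6, and C6 is the carbon of a formyl group. The chain therefore ends in an aldehyde, and the two hydroxyl groups stand on neighbouring carbons.

What has to change to reach the product? C9-C6 breaks, and C2-C6 forms: the formyl group migrates from C9 to C2. C8-C2 breaks, and the epoxide ring is lost. C8-C9 rises to a double bond. That makes one bond formed and two broken, with C8-C9 counted in neither.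

Does any hydrogen change its carbon? None does. Does a bond to oxygen break? None is on the list: the ring oxygen stays on both C2 and C8, and each hydroxyl group stays on its carbon.

What, then, is new in the product? It has no ring. C2 now bears the formyl group beside its methyl group and hydrogen, and the former ring oxygen links C2 to C8 as an ether. A new carbon-carbon double bond joins C8 and C9, and each of these two carbons bears a hydroxyl group. At the saddle point, the reacting atoms C2, C6, C9 and C8 form a ring of four atoms.

Electronic energies in the gas phase, barriers from the minimum at the reactant end of the path; both levels on geometries from B3LYP-D3(BJ)/def2-SVP. -1.2 kcal/mol: by so much this step's barrier moves from B3LYP/def2-SVP, 50.8 kcal/mol, to B3LYP-D3(BJ)/def2-SVP, 49.6 kcal/mol. Its class, 413 steps computed alike, has a median of -0.5 kcal/mol for that change, with eight of ten from -1.3 kcal/mol to +0.1 kcal/mol: this step lies inside that span. A small median move, -0.5 kcal/mol: what counts on a next step of this class computed alike is the allowance, 0.8 kcal/mol around the barrier at B3LYP/def2-SVP with the median added: it held in eight of ten or more of these steps. For this step too the sum came within the allowance: 50.3 kcal/mol, 0.7 kcal/mol from its barrier at B3LYP-D3(BJ)/def2-SVP; with nothing added the two barriers lie 1.2 kcal/mol apart; this step is itself among the 413 steps counted.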